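`C=CC[N+:9](=[CH2:7])[O-:3].CO/[CH:5]=[CH:1]/C#N`

I have one position to change on this reaction: the group on N9. Four groups go there: allyl, ethyl, cyclopropyl and (methoxycarbonyl)methyl. The allyl case, as drawn, is `C=CC[N+:9](=[CH2:7])[O-:3].CO/[CH:5]=[CH:1]/C#N>>C=CC[N:9]1[CH2:7][C@@H:1](C#N)[C@H:5](OC)[O:3]1`. The other three nitrogen partners are `C=[N+]([O-])CC` for ethyl, `C=[N+]([O-])C1CC1` for cyclopropyl and `C=[N+]([O-])CC(=O)OC` for (methoxycarbonyl)methyl, and all four meet the same alkene, `CO/C=C/C#N`.

The bond work is the same in every case. C7-C1 forms and O3-C5 forms. C7-N9 drops to a single bond, and C1-C5 drops to a single bond. The methylene end C7 bonds to C1, the carbon with the cyano group, and O3 bonds to C5, the carbon with the methoxy group. N9 stays joined to C7 and to O3, and the product holds a ring of five atoms: N9, C7, C1, C5 and O3. The plus charge on N9 and the minus charge on O3 in the drawn starting material are gone in the product.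

What differs sits on N9, the middle atom of the C7-N9-O3 unit. N9 takes on neither new bond, and the changing group stands one atom away from C7 and from O3. In three members a methylene carbon is attached to N9. Ethyl ends there with a methyl group, allyl carries on to a carbon-carbon double bond, and (methoxycarbonyl)methyl carries on to an ester group. In the cyclopropyl member, N9 holds a carbon of a three-membered ring.

Anyone choosing among these has three questions. How high is each barrier, how does the reaction energy run across the four, and what does each transition state look like?

Barriers come first. The setting, unless another is named: electronic energy, ωB97M-V/def2-TZVP//B3LYP-D3(BJ)/def2-SVP, the gas phase, with a barrier measured from the separated molecules. Taking allyl against ethyl, the calculation finds that the barrier in electronic energy above the separated molecules at ωB97M-V/def2-TZVP//B3LYP-D3(BJ)/def2-SVP in the gas phase for the allyl member, 5.9 kcal/mol, is lower than that for the ethyl member, 7.5 kcal/mol. Setting the remaining two side by side, in the computed result the barrier in electronic energy above the separated molecules at ωB97M-V/def2-TZVP//B3LYP-D3(BJ)/def2-SVP in the gas phase for the (methoxycarbonyl)methyl member, 6.5 kcal/mol, is lower than that for the cyclopropyl member, 8.4 kcal/mol. The four members between them cover a range of 2.5 kcal/mol between the lowest and the highest value of the barrier in electronic energy above the separated molecules at ωB97M-V/def2-TZVP//B3LYP-D3(BJ)/def2-SVP in the gas phase in the series.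

Now the reaction energies. The calculation lines the members up in rising order of the reaction energy in electronic energy between the separate, relaxed molecules of the two sides at ωB97M-V/def2-TZVP//B3LYP-D3(BJ)/def2-SVP in the gas phase: the (methoxycarbonyl)methyl member, -38.7 kcal/mol; the allyl member, -36.0 kcal/mol, and the cyclopropyl member, -35.8 kcal/mol, about the same; the ethyl member, -34.7 kcal/mol.

Next, the two new bonds at the saddle point. The optimised structures have C7-C1 at 2.16 Å and O3-C5 at 2.02 Å at the transition state of the allyl member, next to C7-C1 at 2.15 Å and O3-C5 at 2.01 Å at the transition state of the ethyl member. The remaining pair has C7-C1 at 2.13 Å and O3-C5 at 2.02 Å at the transition state of the cyclopropyl member, next to C7-C1 at 2.17 Å and O3-C5 at 2.04 Å at the transition state of the (methoxycarbonyl)methyl member.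

How evenly do those two bonds come in? Bond orders are Wiberg bond orders in the IAO basis, at B3LYP-D3(BJ)/def2-SVP. C7-C1 and O3-C5 are about equally far along at the transition state of the (methoxycarbonyl)methyl member, with a synchronicity of 1.00 at the transition state of the (methoxycarbonyl)methyl member. The ethyl case comes out with a synchronicity of 0.99 at the transition state of the ethyl member, and the cyclopropyl case with a synchronicity of 0.95 at the transition state of the cyclopropyl member.

Where on the path does each transition state stand? The transition state of the ethyl member is early, and the transition state of the (methoxycarbonyl)methyl member is early. The two forming bonds have made 39% of their change in bond order on average at the transition state of the allyl member, and the transition state of the allyl member is early. The two forming bonds have made 40% of their change in bond order on average at the transition state of the cyclopropyl member, and the transition state of the cyclopropyl member is central.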